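`[CH3:5][OH:7].C/[N:1]=[CH:9]/CCC#N>>[CH2:5]=[O:7].C[NH:1][CH2:9]CCC#N`

`[CH3:5][OH:7].CC(C)(C)C/[CH:9]=[N:1]/C>>[CH2:5]=[O:7].CC(C)(C)C[CH2:9][NH:1]C`

Read from left to right, both reactions drawn here are of one class: each is an uncatalysed transfer of two hydrogens from an alcohol to an imine.

The single change between the two structures lies in one group of the imine: the cyanomethyl member carries a cyanomethyl group where the tert-butyl member carries a tert-butyl group. In each imine, N1 bears a methyl group and is double-bonded to C9, and C9 holds one hydrogen and a methylene carbon. That methylene carbon bears the changed group. One methylene carbon thus separates the group from C9, and the group is bonded to no atom that gains or loses a bond. The partner in both members is methanol, whose carbon C5 bears H5 and whose oxygen O7 bears H7. In both members, H5-C9 and H7-N1 form, while H5-C5 and O7-H7 break. C9-N1 drops to a single bond, and C5-O7 rises to a double bond. Each member gives formaldehyde and a secondary amine. In that amine, N1 bears the methyl group, the former H7 and C9, and C9 holds the former H5, its original hydrogen and the methylene carbon with the changed group.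

One set of geometries, from B3LYP-D3(BJ)/def2-SVP, serves both levels; a gap is called only where it is larger than 1.0 kcal/mol; either member's barrier starts from the separated molecules; the numbers compared are electronic energies in the gas phase. The cyanomethyl member comes to a barrier of 20.8 kcal/mol at B3LYP-D3(BJ)/def2-SVP, the tert-butyl member to one of 19.0 kcal/mol: the two lie 1.8 kcal/mol apart, and the tert-butyl member has the lower barrier. For the cyanomethyl member the barrier at ωB97M-V/def2-TZVP is 30.8 kcal/mol, for the tert-butyl member it is 29.8 kcal/mol; the gap, 1.0 kcal/mol, is too close to call. With the change of level the cyanomethyl member's barrier moves by +10.0 kcal/mol and the tert-butyl member's by +10.8 kcal/mol: the gap (the tert-butyl member's barrier less the cyanomethyl member's) goes from -1.8 kcal/mol to -1.0 kcal/mol and so moves by 0.8 kcal/mol. Over 166 counted pairs, made of 154 reactions of this class, barriers move by 10.8 kcal/mol in the median, gaps by 0.4 kcal/mol, each taken without its sign; in eight of ten pairs the gap moves by 0.7 kcal/mol at most; counted over the 95 pairs whose gap is called at B3LYP-D3(BJ)/def2-SVP: the same order at ωB97M-V/def2-TZVP in 77, the other order in none, too close to call in 18; this pair is among those counted. If a further pair of this class is in question, what the gap is at B3LYP-D3(BJ)/def2-SVP serves as the estimate at ωB97M-V/def2-TZVP, and 0.7 kcal/mol is what eight of ten keep within; a single barrier is another matter: its median move, 10.8 kcal/mol, is at least twice the gap's, 0.4 kcal/mol; how true either level is lies outside these numbers. The gap of this pair moves by 0.8 kcal/mol, which lies beyond the 0.7 kcal/mol of eight in ten; the tert-butyl member has the lower barrier at B3LYP-D3(BJ)/def2-SVP; at ωB97M-V/def2-TZVP the two are too close to call.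

How often such an estimate holds was counted on some computed cases of the class; for further cases it may hold less often.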